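How does this anion reach its product, and in what order do its bonds change?

Good question, and the drawing is the place to start: `O=[N+]([O-])c1cc[c:9]([C:4](=[O:8])[N-:6][Cl:5])cc1>>O=[N+]([O-])c1cc[c:9]([N:6]=[C:4]=[O:8])cc1.[Cl-:5]`. On the left, N6 carries the negative charge and holds two neighbours, the chlorine Cl5 and the carbonyl carbon C4. C4 also bears the oxygen O8 and is bonded to C9, a carbon of the six-membered ring. Across the ring from C9 stands the nitro group. On the right, the ring carbon C9 holds N6 directly, N6 is joined to C4 by a double bond, C4 keeps O8, and Cl5 stands apart as chloride, with the negative charge on it.

As drawn, from left to right, this step is a Hofmann rearrangement of an N-haloamide anion to an isocyanate and a halide ion.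

Now compare the two sides atom by atom. C9 has changed its partner: C9-N6 forms and C9-C4 breaks. N6 has lost its chlorine: N6-Cl5 breaks. C4-N6 rises to a double bond. The nitro group and the other ring atoms look the same on both sides. Some questions stay open, and we take each one where the path reaches it.

Two conventions come next. Unless something else is named, an energy here is an electronic energy at B3LYP-D3(BJ)/ma-def2-SVP (with p functions on hydrogen) in a conductor-like polarizable continuum model of water, and a barrier is counted from the minimum at the reactant end of the path; the geometries were optimised in that medium too. By bond order is meant the Wiberg bond order in the IAO basis.

Keep your eyes on C9-N6, C9-C4 and N6-Cl5. For those three bonds, at 25% of the stretch of the path in which the bonds change the electronic energy at B3LYP-D3(BJ)/ma-def2-SVP (with p functions on hydrogen) in a conductor-like polarizable continuum model of water is 13.2 kcal/mol above the minimum at the reactant end of the path, with C9-N6 at 2.12 Å (bond order 0.14), C9-C4 at 1.56 Å (0.81), N6-Cl5 at 2.20 Å (0.64).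

Where on the path does the transition state lie? The transition state comes at 40% of the stretch of the path in which the bonds change. How high is it? The climb to it comes out as a 17.4 kcal/mol barrier in electronic energy above the minimum at the reactant end of the path at B3LYP-D3(BJ)/ma-def2-SVP (with p functions on hydrogen) in a conductor-like polarizable continuum model of water. Beside it stands a 24.5 kcal/mol barrier in electronic energy above the minimum at the reactant end of the path at ωB97M-V/def2-TZVP//B3LYP-D3(BJ)/ma-def2-SVP (with p functions on hydrogen) in a conductor-like polarizable continuum model of water. How far have the three forming and breaking bonds come at that point? The three forming and breaking bonds have made 44% of their change in bond order at the transition state, on average: by that measure (under 40% early, over 60% late) it is central; where it lies on the way, in per cent of the stretch, is another measure.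

Now the matter of sequence. Do C9-N6, C9-C4 and N6-Cl5 change together or one after the other? Along the path N6-Cl5 changes before C9-N6, and along the path C9-C4 lags behind N6-Cl5. Counted by position on the stretch, N6-Cl5 reaches half of its change at 33% of the stretch of the path in which the bonds change. At C9, C9-N6 reaches half of its change at 50% of that stretch, and C9-C4 reaches half of its change at 50% of that stretch. The path runs in one stage.

Back at the same three bonds, at 49% of the stretch of the path in which the bonds change the electronic energy at B3LYP-D3(BJ)/ma-def2-SVP (with p functions on hydrogen) in a conductor-like polarizable continuum model of water is 14.8 kcal/mol above the minimum at the reactant end of the path, with C9-N6 at 1.80 Å (bond order 0.52), C9-C4 at 1.69 Å (0.50), N6-Cl5 at 2.53 Å (0.15). At 49% of that stretch the path is not yet at its end: the energy there lies 60.6 kcal/mol above the minimum at the product end of the path. The calculation gives a reaction energy in electronic energy between the minima at the two ends of the path at B3LYP-D3(BJ)/ma-def2-SVP (with p functions on hydrogen) in a conductor-like polarizable continuum model of water that comes to -45.8 kcal/mol. With the geometries unchanged, a better level, ωB97M-V/def2-TZVP, gives this step a reaction energy of -37.5 kcal/mol.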